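`C[c:8]1[n:6][n:1](-c2ccc(C#N)cc2)[c:9](=O)[o:4]1`

A: The reactant as drawn is a five-membered ring. A methyl group sits on C8, and a phenyl ring with a para cyano group sits on N1. C9 bears the carbonyl oxygen, O4 links C9 to C8, and N6 links C8 to N1.

B: And the step itself?

A: Written out, the step is `C[c:8]1[n:6][n:1](-c2ccc(C#N)cc2)[c:9](=O)[o:4]1>>C[C:8]#[N+:6][N-:1]c1ccc(C#N)cc1.O=[C:9]=[O:4]`. As drawn, from left to right, this step is a loss of carbon dioxide from a 1,3,4-oxadiazol-2(3H)-one to a nitrile imine.

B: Which bonds go?

A: C8-O4 and N1-C9 break. The right-hand side shows a triple bond between C8 and N6, a positive charge on N6 and a negative charge on N1.

B: What would one expect from those structures alone?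

A: The forecaster reasoned that N1-C9 would have amide-like character and would be reluctant to break. It reasoned that stretching C8-O4 would let the lone pair on N6 push into C8. The forecaster concluded that C8-O4 would change before N1-C9.

B: And the shape and height of the path?

A: The forecaster pictured one continuous motion through a single transition state. It reasoned that the nitrile imine would be a high-energy dipole, so the step should be uphill in electronic energy. The forecaster judged that the barrier would have to pay for the stabilisation the ring gives up. The transition state should already resemble the separated fragments, so it should lie late on the path.

B: Then let us walk the path. What are the terms?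

A: From here on, energies are given in electronic energy at B3LYP-D3(BJ)/def2-SVP in the gas phase, unless something else is named, and a barrier is counted from the minimum at the reactant end of the path. Also, the charges are IAO charges and the bond orders are of Wiberg's kind, in the IAO basis.

B: Which bonds do we watch on the way up?

A: Watch C8-O4 and N1-C9. At 24% of the stretch of the path in which the bonds change the electronic energy at B3LYP-D3(BJ)/def2-SVP in the gas phase is 35.0 kcal/mol above the minimum at the reactant end of the path, with C8-O4 at 1.82 Å (bond order 0.66), N1-C9 at 1.52 Å (0.89).

B: Where does the transition state lie?

A: The transition state comes at 55% of the stretch of the path in which the bonds change. The blind forecast that the transition state would be late holds: judged by how far the bond changes have come at the transition state, 70% on average (under 40% early, over 60% late), the transition state is late; the per cent of the stretch says where it lies on the way, which is another measure.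

B: How high is the barrier?

A: The calculation gives a 58.9 kcal/mol barrier in electronic energy above the minimum at the reactant end of the path at ωB97M-V/def2-TZVP//B3LYP-D3(BJ)/def2-SVP in the gas phase. The path's own barrier comes out as a 53.2 kcal/mol barrier in electronic energy above the minimum at the reactant end of the path at B3LYP-D3(BJ)/def2-SVP in the gas phase. The blind forecast of 38.0 kcal/mol for the barrier in electronic energy above the minimum at the reactant end of the path at B3LYP-D3(BJ)/def2-SVP in the gas phase came out 15.2 kcal/mol too low.

B: Do C8-O4 and N1-C9 change together or one after the other?

A: The blind forecast that C8-O4 would change before N1-C9 along the path has the numbers leaning in its favour: they put C8-O4 ahead, though not by enough on every measure for a firm call.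

B: How many stages does the path have?

A: The forecast that the path would run in one stage holds: the path has a single stage.

B: And past the transition state, where do C8-O4 and N1-C9 stand?

A: Next, at 97% of the stretch of the path in which the bonds change the electronic energy at B3LYP-D3(BJ)/def2-SVP in the gas phase is 44.4 kcal/mol above the minimum at the reactant end of the path, with C8-O4 at 2.69 Å (bond order 0.01), N1-C9 at 2.23 Å (0.14). At 97% of that stretch the path is not yet at its end: the energy there lies 8.0 kcal/mol above the minimum at the product end of the path. The calculation finds a 36.4 kcal/mol reaction energy in electronic energy between the minima at the two ends of the path at B3LYP-D3(BJ)/def2-SVP in the gas phase for the whole step.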